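At the reactant end two separate molecules lie side by side and every bond is still as drawn. One is the three-atom chain `[N-:8]=[N+:1]=[O:2]`, with N8 at one end, N1 in the middle and O2 at the other end. The other is the enol acetate `CC(=O)O[CH:4]=[C:5](C)C`. Its double bond joins C4, which carries the acetoxy group and one hydrogen, to C5, which carries two methyl groups.

The product is `CC(=O)O[C@H:4]1[O:2][N:1]=[N:8][C:5]1(C)C`, a ring of five members as drawn. To get there, two bonds form. O2-C4 closes at the acetoxy carbon, and N8-C5 closes at the dimethyl carbon. Within the alkene, C4-C5 drops to a single bond, and within the chain, so does N1-O2. The chain keeps its three atoms in sequence and ends up as one side of the ring, so the reacting atoms at the saddle point make a ring of five atoms.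

That leaves questions a drawing cannot settle. Do the two new bonds close in one go, or does one of them move while the other waits? Where on the way does the top of the hill lie, and how high is it? How do the atoms stand at the product end?

Two conventions are needed for reading what comes next: charges are IAO charges and bond orders are Wiberg bond orders in the IAO basis. As for the energies, energies are given in electronic energy at B3LYP-D3(BJ)/def2-SVP in the gas phase, unless something else is named, and a barrier is counted from the complex of the two partners.

The place to look at is the top of the path, and there the two gaps between the chain ends and the alkene carbons. In the calculation, at 41% of the stretch of the path in which the bonds change the electronic energy at B3LYP-D3(BJ)/def2-SVP in the gas phase is 28.9 kcal/mol above the complex of the two partners, with O2-C4 at 2.13 Å (bond order 0.30), N8-C5 at 2.00 Å (0.43). As for the saddle point, the transition state lies at 41% of the stretch of the path in which the bonds change.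

The height of the hill is what a chemist planning this ring closure wants to know. The optimised structures give a 28.9 kcal/mol barrier in electronic energy above the complex of the two partners at B3LYP-D3(BJ)/def2-SVP in the gas phase. Energies recomputed on the same geometries give a 32.7 kcal/mol barrier in electronic energy above the complex of the two partners at ωB97M-V/def2-TZVP//B3LYP-D3(BJ)/def2-SVP in the gas phase.

Beyond the top, the thing to watch is again the pair of contacts, now at the ring end of the path. There, at 96% of the stretch of the path in which the bonds change the electronic energy at B3LYP-D3(BJ)/def2-SVP in the gas phase is 0.1 kcal/mol above the complex of the two partners, with O2-C4 at 1.55 Å (bond order 0.85), N8-C5 at 1.53 Å (0.92).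

What remains is the question of sequence for the two ring-closing bonds. The computed path settles it in one line: along the path N8-C5 changes before O2-C4.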